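What could the forecaster see, and what lay beyond its view? It had the two structures, the list of bonds that change, the word exo, the level and the medium. Every energy and every distance lay out of its sight. Partner A is `[CH2:2]=[CH:3][C:4](=[CH2:7])C(F)(F)F`, which bears C2, C3, C4 and C7, and partner B is `O=C1CC[CH:8]=[C:5]1Br`, which bears C5 and C8. Partner B is a ring of five carbons with a ketone, and bromine stands on C5, next to the carbonyl carbon. C4 of partner A carries the trifluoromethyl group, and C2 and C7 are the two methylene ends of its diene. Two bonds form, C2-C8 and C7-C5, and the reacting atoms make a ring of six atoms in an exo transition state. C3-C4 rises to a double bond, while C2-C3, C4-C7 and C8-C5 each drop to a single bond.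

What would somebody make of these drawings alone? The forecaster reasoned that the ketone should make C8 the electrophilic end of the ring double bond. It reasoned that the trifluoromethyl group on C4 would pull density out of the diene and slow the attack. The forecaster thought that bromine on C5 would add resistance against the C7 methylene. It expected these effects to lift the barrier over that of a simple diene with an unsubstituted enone. The forecaster expected the demand on the two ends to be unequal. It expected C2-C8 to be the closer contact at the saddle point and C7-C5 the looser one, kept back by bromine. It reasoned that both bonds would still be long and that the diene would be only partly flattened. The forecaster concluded that the transition state should lie roughly midway along the path, a central one.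

The first thing to pin down is the height of the climb, and that needs a stated yardstick. What follows is electronic energy at M06-2X/def2-TZVP on geometries from B3LYP-D3(BJ)/def2-SVP in the gas phase wherever nothing else is named, with each barrier counted from the separated molecules. What must each partner pay to reach its shape at the saddle point? Partner A pays an electronic distortion energy of partner A of 19.6 kcal/mol at B3LYP-D3(BJ)/def2-SVP in the gas phase. Partner B pays an electronic distortion energy of partner B of 13.2 kcal/mol at B3LYP-D3(BJ)/def2-SVP in the gas phase. Contact between the two brings an electronic interaction energy of -18.7 kcal/mol between the two distorted partners at the transition state at B3LYP-D3(BJ)/def2-SVP in the gas phase. How much does the height depend on the method chosen? Keeping the structures of the saddle point and of the minima on both sides as B3LYP-D3(BJ)/def2-SVP gave them, the barrier in electronic energy above the separated molecules in the gas phase is 14.2 kcal/mol at B3LYP-D3(BJ)/def2-SVP, 14.1 kcal/mol at B3LYP-D3(BJ)/6-31G(d), 20.9 kcal/mol at ωB97M-V/def2-TZVP, 22.6 kcal/mol at ωB97X-D/def2-TZVP and 20.7 kcal/mol at M06-2X/def2-TZVP. The blind forecast of 23.0 kcal/mol for the barrier in electronic energy above the separated molecules at M06-2X/def2-TZVP//B3LYP-D3(BJ)/def2-SVP in the gas phase came out 2.3 kcal/mol too high.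

Does a continuum medium disturb that height? Going from the gas phase to the SMD (solvation model based on density) continuum model of acetonitrile at B3LYP-D3(BJ)/def2-SVP, in electronic energy, moves the barrier, counted from the separated molecules, by 0.8 kcal/mol, which counts as about the same. Going from the gas phase to the SMD (solvation model based on density) continuum model of toluene at B3LYP-D3(BJ)/def2-SVP, in electronic energy, moves the barrier, counted from the separated molecules, by 0.5 kcal/mol, which counts as about the same. And where does the step end up? For the whole step the calculation finds a reaction energy of -43.7 kcal/mol in electronic energy between the separate, relaxed molecules of the two sides at M06-2X/def2-TZVP//B3LYP-D3(BJ)/def2-SVP in the gas phase. How do the frontier orbitals of the two partners face each other? The gap from the HOMO of partner A to the LUMO of partner B at B3LYP-D3(BJ)/def2-SVP, 5.4 eV, and the gap from the HOMO of partner B to the LUMO of partner A at B3LYP-D3(BJ)/def2-SVP, 5.5 eV, are about the same.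

What does the path look like between its two ends? Along the path the bonds change in one stage. How far apart are the forming carbons at the saddle point? The optimised structure has a C2-C8 distance of 2.12 Å at the transition state; the forecast of 2.15 Å for C2-C8 came out 0.03 Å too long, which counts as a hit. The second contact shows a C7-C5 distance of 2.40 Å; the forecast of 2.45 Å for C7-C5 came out 0.05 Å too long, which counts as a hit. For comparison, the finished bonds stand at a C2-C8 distance of 1.55 Å at the product end of the path and a C7-C5 distance of 1.52 Å.

Distance alone leaves open how much bonding is present, so a second measure is needed. Bond orders are Wiberg bond orders in the IAO basis and charges are IAO charges, at B3LYP-D3(BJ)/def2-SVP. The new contacts carry a bond order of 0.43 for C2-C8 at the transition state and a bond order of 0.28 for C7-C5. The diene chain shows a bond order of 1.33 for C3-C4, a bond order of 1.48 for C2-C3 and a bond order of 1.52 for C4-C7. Partner B contributes a bond order of 1.40 for C8-C5. Has charge moved between the partners by this point? Partner A has given up 0.06 e of charge at the transition state, and partner B has taken up 0.06 e of charge at the transition state. What share of the whole change has been made at the saddle point? C2-C8 has made 44% of its change in bond order at the transition state, and C7-C5 has made 27% of its change in bond order. On average the two forming bonds stand at 36% of their change in bond order. The blind forecast that the transition state would be central does not hold: the saddle point is early.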